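Start with what sits on the reacting atoms in `C[C:4](=[CH2:2])[NH2:1].C/[N:9]=[CH:8]\C>>[H]/[N:1]=[C:4](\C)[CH2:2][N:9](C)[CH2:8]C`. In the left-hand molecule, C4 carries a methyl group and an amino group, whose nitrogen is N1 and which has H1 as one of its two hydrogens. C4 is double-bonded to C2, a methylene end with nothing on it but hydrogen. In the other molecule, C8 carries a methyl group and one hydrogen, N9 carries a methyl group, and a double bond joins the two. On the product side, the former H1 sits on C8, and N9 has three carbons around it: its methyl group, C2 and C8. N1 keeps one hydrogen and is double-bonded to C4.

So the bookkeeping runs like this. N9-C2 forms and C8-H1 forms, while N1-H1 breaks. C4-N1 rises to a double bond, C4-C2 drops to a single bond and C8-N9 drops to a single bond. At the saddle point the reacting atoms form a ring of six atoms: N1, C4, C2, N9, C8 and H1.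

The saddle point and the minima on both sides were optimised at B3LYP-D3(BJ)/def2-SVP, and every other level here is a single point on those geometries. Two things are open. How high is this barrier? And how far does the number differ from one level to the next?

Unless something else is named, an energy here is an electronic energy at B3LYP-D3(BJ)/def2-SVP in the gas phase, and a barrier is counted from the separated molecules. For this step the calculation arrives at a barrier in electronic energy above the separated molecules at B3LYP-D3(BJ)/def2-SVP in the gas phase that comes to 37.8 kcal/mol.

One single point on these geometries leaves out the dispersion term and gives a barrier in electronic energy above the separated molecules at B3LYP/def2-SVP//B3LYP-D3(BJ)/def2-SVP in the gas phase that comes to 44.4 kcal/mol. At B3LYP-D3(BJ)/def2-SVP, in electronic energy, the D3(BJ) dispersion term lowers the barrier, counted from the separated molecules, by 6.6 kcal/mol.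

The remaining two single points use another functional and another basis set. One of these delivers a barrier in electronic energy above the separated molecules at M06-2X/def2-TZVP//B3LYP-D3(BJ)/def2-SVP in the gas phase that comes to 45.5 kcal/mol. In electronic energy in the gas phase, the change from B3LYP-D3(BJ)/def2-SVP to M06-2X/def2-TZVP//B3LYP-D3(BJ)/def2-SVP raises the barrier, counted from the separated molecules, by 7.7 kcal/mol. The other delivers a barrier in electronic energy above the separated molecules at ωB97M-V/def2-TZVP//B3LYP-D3(BJ)/def2-SVP in the gas phase that comes to 46.4 kcal/mol. In electronic energy in the gas phase, the change from B3LYP-D3(BJ)/def2-SVP to ωB97M-V/def2-TZVP//B3LYP-D3(BJ)/def2-SVP raises the barrier, counted from the separated molecules, by 8.6 kcal/mol.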